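Which bonds have to be made and broken in `C[S:6]c1ccc(Cl)cc1.C[C:4](=[O:3])[O:8][OH:9]>>C[S@:6](c1ccc(Cl)cc1)=[O:9].C[C:4]([OH:3])=[O:8]`, and what does the calculation give for the barrier of this step and for a next step of its class?

As drawn, from left to right, this step is an oxidation of a sulfide or thiophene at sulfur by a peracid.

S6-O9 and H9-O3 have to be made, and O9-H9 and O9-O8 have to be broken. Two other bonds change their order while their atoms stay joined: O8-C4 rises to a double bond, and C4-O3 drops to a single bond.

One reactant, `C[S:6]c1ccc(Cl)cc1`, is a neutral aryl methyl sulfide. Its sulfur, S6, carries two carbon groups, a methyl group and a benzene ring of six carbons, and is bonded to no oxygen. The chlorine on that ring stands para to S6.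

The other reactant, `C[C:4](=[O:3])[O:8][OH:9]`, is peracetic acid. Here C4 carries a methyl group, a double bond to O3 and a single bond to O8. O8 is joined to O9 in the peroxide link, and O9 carries H9, the one hydrogen of this molecule on oxygen. O3 and O8 are both bonded to C4, and neither carries a hydrogen.

O9 is the oxygen that passes to S6, and H9 is the hydrogen that passes to O3, both in the same step. In the sulfoxide `C[S@@:6](=[O:9])c1ccc(Cl)cc1`, the new S6-O9 bond gives S6 a third group beside the methyl group and the ring, and S6 is drawn with one defined configuration. In acetic acid, `C[C:4](=[O:8])[OH:3]`, the new bond is H9-O3.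

Electronic energies in the gas phase, barriers from the separated molecules; both levels on geometries from B3LYP-D3(BJ)/def2-SVP. The barrier of this step: 5.9 kcal/mol at B3LYP-D3(BJ)/def2-SVP; 16.7 kcal/mol at ωB97M-V/def2-TZVP; the move, +10.8 kcal/mol. The class's own record, 56 steps computed alike: a median move of +10.6 kcal/mol, eight of ten from +9.7 kcal/mol to +12.2 kcal/mol: this step lies inside that span. A next step of this class computed alike: its barrier at B3LYP-D3(BJ)/def2-SVP plus the class's median, give or take 1.6 kcal/mol, is what to expect at ωB97M-V/def2-TZVP: it held in eight of ten or more of these steps. This step's own sum, 16.5 kcal/mol, misses its barrier at ωB97M-V/def2-TZVP by 0.2 kcal/mol: within the allowance.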